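`c1csc([C:9]#[N+:1][O-:8])c1.C[C:6]#[C:4]CO`

C9-C6 and O8-C4 are the two bonds we have to make in `c1csc([C:9]#[N+:1][O-:8])c1.C[C:6]#[C:4]CO>>C[c:6]1[c:9](-c2cccs2)[n:1][o:8][c:4]1CO`. The step drawn here, read from left to right, is a 1,3-dipolar cycloaddition of a nitrile oxide to an alkyne. Partner A is `[O-:8][N+:1]#[C:9]c1cccs1`, which bears N1, O8 and C9, and partner B is `C[C:6]#[C:4]CO`, which bears C4 and C6.

Let us read the board. C9 carries the thiophene ring and is joined to N1 by a triple bond, with N1 formally positive and O8 formally negative. C6 carries a methyl group, C4 carries a hydroxymethyl group, and these two carbons are joined by a triple bond. The product has a five-membered ring holding one nitrogen and one oxygen, with all three substituents still in place. No bond is drawn as breaking outright. Our open questions are these: how long are the new contacts at the saddle point, how far has each come, and what does it cost to get there?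

We begin with the distances. The optimised structure of the transition state has C9-C6 at 2.21 Å and O8-C4 at 2.37 Å at the transition state. For comparison, we write next to them a C9-C6 distance of 1.44 Å at the product end of the path and an O8-C4 distance of 1.35 Å. What moves at the saddle point? The calculation finds a single imaginary frequency of 414i cm-1, and of the stretching of the two forming bonds in the imaginary mode, C9-C6 makes up 71%.

By bond order is meant the Wiberg bond order in the IAO basis, by charge the IAO charge, at B3LYP-D3(BJ)/def2-SVP. How far has each new bond come? C9-C6 stands at 22% of its change in bond order at the transition state, and O8-C4 stands at 16% of its change in bond order. In terms of the bond orders themselves, the bond order of C9-C6 at the transition state, 0.27, is larger than that of O8-C4, 0.18. And what of N1-O8, C9-N1 and C6-C4? At that same point we read an N1-O8 bond order of 1.38 at the transition state, a C9-N1 bond order of 2.05 and a C6-C4 bond order of 2.51. Where does this place the saddle point between the two ends? On average the two forming bonds stand at 19% of their change in bond order, and this is an early transition state. Along the path the bonds change in one stage.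

Now we turn to energies. What follows is electronic energy at ωB97M-V/def2-TZVP on geometries from B3LYP-D3(BJ)/def2-SVP in the gas phase, with each barrier counted from the complex of the two partners, wherever nothing else is named. What does it cost to bend each partner into shape? The electronic distortion energy of partner B at B3LYP-D3(BJ)/def2-SVP in the gas phase, 8.4 kcal/mol, is smaller than that of partner A, 19.5 kcal/mol. What do the bent partners gain from each other? The calculation puts an electronic interaction energy of -20.0 kcal/mol between the two distorted partners at the transition state at B3LYP-D3(BJ)/def2-SVP in the gas phase on the board. The 19.5 kcal/mol of electronic energy to distort partner A, the 8.4 kcal/mol of electronic energy to distort partner B and the electronic interaction energy of -20.0 kcal/mol between them add up to the barrier of 7.9 kcal/mol in electronic energy above the separated molecules at B3LYP-D3(BJ)/def2-SVP in the gas phase.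

How high is the climb from the complex? We arrive at a 21.1 kcal/mol barrier at ωB97M-V/def2-TZVP//B3LYP-D3(BJ)/def2-SVP in the gas phase, in electronic energy, above the complex of the two partners. And where does the step end? It ends with a -75.1 kcal/mol reaction energy at ωB97M-V/def2-TZVP//B3LYP-D3(BJ)/def2-SVP in the gas phase, in electronic energy, between the minima at the two ends of the path.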